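Frontier orbital energies open the discussion of this step: `N#CC[C:4](CC#N)=[C:1]=O.FC(F)(F)[C:7]#[CH:6]>>N#CC[C:4]1(CC#N)[C:1](=O)[C:7](C(F)(F)F)=[CH:6]1`. Partner A is `N#CC[C:4](=[C:1]=O)CC#N`, which bears C1 and C4, and partner B is `[CH:6]#[C:7]C(F)(F)F`, which bears C6 and C7. The calculation places the HOMO of partner A at -7.4 eV at B3LYP-D3(BJ)/def2-SVP, along with the LUMO of partner A at -2.2 eV at B3LYP-D3(BJ)/def2-SVP. On the other side stand the HOMO of partner B at -8.9 eV at B3LYP-D3(BJ)/def2-SVP and the LUMO of partner B at -0.3 eV at B3LYP-D3(BJ)/def2-SVP. Which filled orbital meets which empty orbital across the narrower gap? The gap from the HOMO of partner B to the LUMO of partner A at B3LYP-D3(BJ)/def2-SVP, 6.7 eV, is smaller than the gap from the HOMO of partner A to the LUMO of partner B at B3LYP-D3(BJ)/def2-SVP, 7.1 eV. What these orbital energies alone cannot show is how the bonds change along the path, and for that the structures are needed.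

The step drawn here, read from left to right, is a [2+2] cycloaddition of a ketene with an alkyne to a cyclobutenone.

In the drawing, C4 carries two cyanomethyl groups and C1 carries the oxygen. C7 bears the trifluoromethyl group, and C6 bears a hydrogen. Two bonds form, C4-C6 and C1-C7. C4-C1 drops to a single bond, and C7-C6, drawn triple in partner B, is drawn double in the product. The product is drawn with a four-membered ring. Do the two new bonds develop at one pace, or does one of them run ahead? Where between the two ends of the path does the saddle point lie?

The optimised saddle point has a single imaginary frequency of 158i cm-1 and lengths of 2.75 Å for C4-C6 and 1.70 Å for C1-C7 at the transition state. Bond orders are Wiberg bond orders in the IAO basis and charges are IAO charges, at B3LYP-D3(BJ)/def2-SVP. At the transition state, C1-C7 is further along than C4-C6. In terms of progress, C4-C6 stands at 22% of its change in bond order at the transition state, and C1-C7 stands at 60% of its change in bond order. The motion across the saddle point tells a matching story in its own terms: of the stretching of the two forming bonds in the imaginary mode, C1-C7 makes up 84%. What of the two bonds present from the start? The structure has C4-C1 with a bond order of 1.40 at the transition state and C7-C6 with a bond order of 2.26. On average the two forming bonds stand at 41% of their change in bond order, and this is a central transition state.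

How does the charge shift at the atoms of C1-C7? The reactant end of the path has a charge of 0.43 e on C1 at the reactant end of the path and a charge of -0.10 e on C7. The transition state has a charge of 0.32 e on C1 at the transition state and a charge of -0.07 e on C7.

How high is the climb to this structure, and where does the step end? The setting, unless another is named: free energy (low modes after Grimme, 1 atm), M06-2X/def2-TZVP//B3LYP-D3(BJ)/def2-SVP, the gas phase, with a barrier measured from the separated molecules. The calculation gives a barrier of 43.7 kcal/mol at M06-2X/def2-TZVP//B3LYP-D3(BJ)/def2-SVP in the gas phase, in free energy (low modes after Grimme, 1 atm), above the separated molecules. The step closes with a reaction energy of -26.8 kcal/mol at M06-2X/def2-TZVP//B3LYP-D3(BJ)/def2-SVP in the gas phase, in free energy (low modes after Grimme, 1 atm), between the separate, relaxed molecules of the two sides.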